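Three bonds have to be made or broken in `COC(OC)[C@@H:1]1[CH:9]=[CH:7][CH2:4][CH:5]=[CH:10]1>>COC(OC)[c:1]1[cH:9][cH:7][cH:4][cH:5][cH:10]1.[H][H]`: H1-H4, H1-C1 and C4-H4. The step drawn here, read from left to right, is a loss of dihydrogen from a cyclohexa-1,4-diene to an arene. The reactant is a six-membered carbocycle with C9-C7 and C5-C10 as its two double bonds. C1 and C4 stand opposite each other in that ring, and each is bonded to one end of both double bonds: C1 to C9 and C10, C4 to C7 and C5. C1 carries H1 and a dimethoxymethyl group, a carbon with one hydrogen and two methoxy groups. C4 carries H4 and a second hydrogen. H1-C1 and C4-H4 break and H1-H4 forms, which gives dihydrogen, the one product that holds both named hydrogens. The other product is the arene, a benzene ring bearing the dimethoxymethyl group on C1. C1-C9, C1-C10, C7-C4 and C4-C5, single bonds in the reactant, gain double-bond character in the arene, and C9-C7 and C5-C10 become arene ring bonds. Every barrier here is an electronic energy at B3LYP-D3(BJ)/def2-SVP; each barrier stands above the reactant at its lowest located minimum; the structures are the gas-phase ones throughout, and a solvent model is laid on them in single-point calculations. The barrier of this step is 46.0 kcal/mol in a conductor-like polarizable continuum model of acetonitrile, 46.3 kcal/mol in the SMD (solvation model based on density) continuum model of acetonitrile; the shift with the change of model is +0.3 kcal/mol. In the class as counted, 117 steps, the shifts centre on a median of +0.3 kcal/mol, with eight of ten inside +0.2 kcal/mol to +0.3 kcal/mol; this step is one of the counted; it lies at the upper edge of that span. With a further step of the class in view, the barrier in the SMD model of acetonitrile is estimated as the one in the conductor-like model of acetonitrile plus 0.3 kcal/mol; the margin that goes with the estimate is 0.1 kcal/mol, the farthest that the span runs from its median; that margin is on the change of model alone. Put to this step, the rule gives 46.0 kcal/mol plus 0.3 kcal/mol, or 46.3 kcal/mol: to the tenth the barrier computed in the SMD model of acetonitrile; had nothing been added, 0.3 kcal/mol would lie between the two.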